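Bonds to make and break in `O=C(c1ccc([C:6]#[N+:9][S-:5])cc1)C(F)(F)F.C[CH:2]=[CH2:3]>>C[C@H:2]1[C:6](c2ccc(C(=O)C(F)(F)F)cc2)=[N:9][S:5][CH2:3]1`: C6-C2 and S5-C3 form, and none breaks outright. As drawn, from left to right, this step is a 1,3-dipolar cycloaddition of a nitrile sulfide to an alkene.

Left-hand molecule, `O=C(c1ccc([C:6]#[N+:9][S-:5])cc1)C(F)(F)F`: C6 carries a benzene ring and is triple-bonded to N9, which is joined to S5. As drawn, N9 has the formal plus charge and S5 the formal minus. Para to C6 on that benzene ring sits a trifluoroacetyl group, a ketone carbonyl with a trifluoromethyl group on it. The other molecule, `[CH2:3]=[CH:2]C`, is propene: C2 bears the methyl group and one hydrogen, C3 is the methylene end, and the two are joined by a double bond.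

Note the pairing: the nitrile carbon C6 takes the methyl-bearing C2, and the sulfur S5 takes the methylene end C3. C2-C3 drops to a single bond. C6-N9 is triple on the left and double on the right.

The product, `C[C@@H:2]1[CH2:3][S:5][N:9]=[C:6]1c1ccc(C(=O)C(F)(F)F)cc1`, is a five-membered ring of C2, C6, N9, S5 and C3, with one sulfur and one nitrogen in it. The formal charges on N9 and S5 are absent from it. C6 now has the benzene ring, N9 and C2 as neighbours. C2 has four different neighbours, the methyl group, hydrogen, C3 and C6, and the drawing gives this stereocentre one configuration. S5 ends up with two single bonds, to N9 and C3.

The geometries are those optimised in the gas phase, and a solvent model enters by single-point energies on them; the level is B3LYP-D3(BJ)/def2-SVP throughout, and the kind of energy is electronic; a barrier is counted from the separated molecules. This step has a barrier of 5.7 kcal/mol in the gas phase and one of 7.7 kcal/mol in a conductor-like polarizable continuum model of acetonitrile; that makes a shift of +2.0 kcal/mol. Taking the 570 counted steps of the class together, eight of ten shifts lie from +1.7 kcal/mol to +4.4 kcal/mol, around a median of +2.6 kcal/mol; this step, itself counted, lies within that span. As for a further step of this class, the barrier in the conductor-like model of acetonitrile is estimated as the one in the gas phase plus 2.6 kcal/mol, the margin being 1.8 kcal/mol, the farthest that the span runs from its median; such a margin leaves the continuum model's own error aside; the margin of this class is larger than half of its median shift (1.8 kcal/mol against 2.6 kcal/mol): in eight of ten counted steps the barrier shifts the same way, by +1.7 kcal/mol at one end and +4.4 kcal/mol at the other. Carried out on this step, the rule gives 5.7 kcal/mol plus 2.6 kcal/mol, that is 8.3 kcal/mol, and the calculation in the conductor-like model of acetonitrile has 7.7 kcal/mol; the two lie 0.6 kcal/mol apart, inside the margin; had nothing been added, 2.0 kcal/mol would lie between the two.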